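The reaction as drawn is `CCS[C:7]([O:2][CH2:4][CH:5]=[CH2:1])=[S:8]>>CCS[C:7](=[O:2])[S:8][CH2:1][CH:5]=[CH2:4]`. C7 carries an ethylthio group, a double bond to S8 and a single bond to O2. O2 carries an allyl group that bears no substituent: C4 is its methylene on oxygen, C5 its middle carbon, and C1 the bare methylene end, double-bonded to C5. The reactant is a dithiocarbonate ester with the allyl group on oxygen, and the product is its isomer with the allyl group on sulfur. Six atoms take part, S8, C7, O2, C4, C5 and C1, and they make up one ring in this step. At the methylene end, the new bond S8-C1 forms. O2-C4 breaks in the same step. C7-O2 rises to a double bond and S8-C7 drops to a single bond, which gives the product a carbonyl at C7 with two sulfur atoms on that carbon. In the allyl part, C5-C1 drops to a single bond and C4-C5 rises to a double bond, with C4 now the terminal methylene.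

We have computed 33 reactions of this reaction's class ourselves and counted them into a card (a summary in numbers, counted over reactions of one class); as drawn, each of them is a [3,3] rearrangement of an O-allylic thiono compound to the S-allylic thiolo compound, drawn as one step; all of them start from an O-allyl xanthate whose allyl part bears no group; the card takes, of each reaction, the path that passes through a boat-shaped saddle point. All energies here are electronic, at ωB97M-V/def2-TZVP//B3LYP-D3(BJ)/def2-SVP in the gas phase, and a barrier is measured from the minimum at the reactant end of the path. With 30.0 kcal/mol as their median, eight of ten of the card's barriers fall between 27.8 kcal/mol and 31.2 kcal/mol. The card's test on itself: each member is left out in turn and given the median of the others; the mean absolute error is 1.2 kcal/mol, and 85% of the estimates lie within two kcal/mol. Without this reaction in the count the card's median, its estimate, is 29.7 kcal/mol. The calculation on this reaction itself puts the barrier at 31.2 kcal/mol. Held against the range that eight in ten of the card's barriers fill, this barrier lies at its upper edge, within 0.1 kcal/mol of that end. The estimate is 1.5 kcal/mol too low; this miss is about as large as the card's mean error, 1.2 kcal/mol. At the saddle point, S8-C1 spans 2.58 Å to 2.69 Å over the card's middle eight tenths, is estimated at 2.61 Å and calculated at 2.58 Å; O2-C4 spans 1.90 Å to 1.93 Å over the card's middle eight tenths, is estimated at 1.90 Å and calculated at 1.92 Å.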